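The question is this: for the step `FC(F)[CH2:1][OH:6].C[C:3](c1ncco1)=[O:8]>>FC(F)[CH:1]=[O:6].C[C@@H:3](c1ncco1)[OH:8]`, how high is the barrier, and what does the transition state look like?

The forecaster could see the structures, the bonds that change, the level and the medium; it could see no number of the calculation. As drawn, from left to right, this step is an uncatalysed transfer of two hydrogens from an alcohol to a carbonyl group. Partner A is `[OH:6][CH2:1]C(F)F`, which bears C1, H6, O6 and H1, and partner B is `C[C:3](=[O:8])c1ncco1`, which bears C3 and O8. In partner A, C1 carries H1, a second hydrogen that stays in place, and the difluoromethyl group, and O6 carries H6. Partner B has a carbonyl group made of C3 and O8, and C3 also bears a methyl group and a five-membered oxazole ring. The products as drawn are `[O:6]=[CH:1]C(F)F` and `C[C@H:3]([OH:8])c1ncco1`, an aldehyde and a secondary alcohol. Reading the two sides, H1 must leave C1 and bond to C3, and H6 must leave O6 and bond to O8. H1-C1 and O6-H6 break, H1-C3 and H6-O8 form, C1-O6 rises to a double bond and C3-O8 drops to a single bond.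

The forecaster pictured both hydrogens moving in one cyclic arrangement. It reasoned that the difluoromethyl group would make C1 a poor hydride donor. It expected the oxazole ring to make C3 a reasonably good hydride acceptor, and it thought this would offset part of the poor donor. The forecaster reasoned that a step with no metal or acid to organise the cycle should have a high barrier. The forecaster judged the step to be close to thermoneutral, and it concluded that H1 should sit about midway between C1 and C3. It concluded that the transition state should be central. The forecaster expected both partial bonds to H1 to be stretched beyond normal length, and it expected H1-C3 to be the longer of the two.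

The answer starts with the energies. The setting, unless another is named: electronic energy, ωB97M-V/def2-TZVP//B3LYP-D3(BJ)/def2-SVP, the gas phase, with a barrier measured from the separated molecules. The balance of the step is a reaction energy of 9.3 kcal/mol at ωB97M-V/def2-TZVP//B3LYP-D3(BJ)/def2-SVP in the gas phase, in electronic energy, between the separate, relaxed molecules of the two sides. At this level, the step lies further uphill than the forecaster's guess of close to thermoneutral. For the climb, the calculation gives a barrier of 34.9 kcal/mol at ωB97M-V/def2-TZVP//B3LYP-D3(BJ)/def2-SVP in the gas phase, in electronic energy, above the separated molecules. The blind forecast of 38.0 kcal/mol for the barrier in electronic energy above the separated molecules at ωB97M-V/def2-TZVP//B3LYP-D3(BJ)/def2-SVP in the gas phase proved 3.1 kcal/mol too high.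

The frontier orbitals of the partners come next, with the HOMO of partner A at -7.9 eV at B3LYP-D3(BJ)/def2-SVP and the LUMO of partner B at -2.0 eV at B3LYP-D3(BJ)/def2-SVP. The gap from the HOMO of partner A to the LUMO of partner B at B3LYP-D3(BJ)/def2-SVP, 6.0 eV, is smaller than the gap from the HOMO of partner B to the LUMO of partner A at B3LYP-D3(BJ)/def2-SVP, 8.1 eV.

The saddle point has a single imaginary frequency of 1246i cm-1, and along the path the bonds change in one stage. The motion in that mode divides among the bonds: H1-C3 makes up 32% of the stretching of the four forming and breaking bonds in the imaginary mode, and H1-C1 makes up 26% of the stretching of the four forming and breaking bonds in the imaginary mode.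

Take the bond that H1 leaves, with H1-C1 measuring 1.11 Å at the reactant end of the path and H1-C1 measuring 1.32 Å at the transition state. The forecast of 1.35 Å for H1-C1 proved 0.03 Å too long, which counts as a hit. Next is the bond that H1 makes, with H1-C3 measuring 1.11 Å at the product end of the path and H1-C3 measuring 1.37 Å at the transition state. The forecast of 1.40 Å for H1-C3 proved 0.03 Å too long, which counts as a hit. The two bonds of H6 in the optimised structure show O6-H6 measuring 1.30 Å and H6-O8 measuring 1.11 Å.

How far have the bonds come? The charges are IAO charges and the bond orders are of Wiberg's kind, in the IAO basis, at B3LYP-D3(BJ)/def2-SVP. The partial bonds to H1 have a bond order of 0.47 for H1-C1 at the transition state and a bond order of 0.43 for H1-C3. The bond order of O6-H6 at the transition state, 0.33, is smaller than that of H1-C1, 0.47, and the bond order of H6-O8 at the transition state, 0.54, is larger than that of H1-C3, 0.43. The two carbon-oxygen bonds carry a bond order of 1.36 for C1-O6 at the transition state and a bond order of 1.24 for C3-O8. As for progress on the carbon side, H1-C1 has made 49% of its change in bond order, and H1-C3 has made 47% of its change in bond order. For the bonds to H6, O6-H6 has made 64% of its change in bond order, and H6-O8 has made 64% of its change in bond order. The four forming and breaking bonds have made 56% of their change in bond order on average, with a synchronicity of 0.90 at the transition state. The blind forecast that the transition state would be central holds: the saddle point is central.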